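`C1CO[B:5]([CH2:9][CH:2]=[CH2:6])O1.FC(F)[CH:1]=[O:8]`

Reading the drawing: the carbonyl carbon C1 carries a difluoromethyl group and one hydrogen, and B5 sits in a five-membered ring of boron, two oxygens and two methylene carbons, with a three-carbon chain as its third group: `C1CO[B:5]([CH2:9][CH:2]=[CH2:6])O1.FC(F)[CH:1]=[O:8]>>FC(F)[C@@H:1]([CH2:6][CH:2]=[CH2:9])[O:8][B:5]1OCCO1`. As drawn, from left to right, this step is an allylboration of an aldehyde.

The molecule on the left holds that chain through C9, the methylene bonded to boron. Next along the chain comes C2, with one hydrogen, and then C6, a terminal methylene double-bonded to C2. Its partner is difluoroacetaldehyde, with C1 double-bonded to O8.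

The right side is one molecule. C1 is now a stereocentre bearing hydrogen, the difluoromethyl group, O8 and C6. O8 is bonded to both C1 and B5, so B5 holds three oxygens. The chain on C1 is C6, then C2, then C9, and C9 is now the terminal methylene.

Two new bonds appear: C6-C1 forms and B5-O8 forms. One bond is lost: C9-B5 breaks. Within the chain, C6-C2 drops to a single bond and C2-C9 rises to a double bond. O8-C1 drops to a single bond.

Reaction energies are differences between the separate, relaxed molecules of the two sides; the two levels differ in how the energy is computed, not in the structures: the geometries are those of B3LYP-D3(BJ)/def2-SVP; all energies are electronic energies in the gas phase. The reaction energy of this step is -45.8 kcal/mol at B3LYP/def2-SVP, -51.7 kcal/mol at B3LYP-D3(BJ)/def2-SVP, a shift of -5.9 kcal/mol. In this class, with 98 steps counted, the same change of level shifts the reaction energy by -5.9 kcal/mol in the median, by -7.0 kcal/mol to -4.7 kcal/mol in eight of ten; among those counted, this step lies inside that span. On a further step of the class, the class's rule gives that step's reaction energy at B3LYP-D3(BJ)/def2-SVP as the one at B3LYP/def2-SVP less 5.9 kcal/mol; 1.2 kcal/mol is the margin, as far as that span reaches from the median; such a margin covers the move from one level to the other and says nothing of the error left at the second. Worked on this step, -45.8 kcal/mol less 5.9 kcal/mol makes -51.7 kcal/mol: the value at B3LYP-D3(BJ)/def2-SVP, to the tenth.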